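In `C1[N:1](CC2=C(c3c(ccc(C)c3)SC2)Cl)CCCC1.C[CH2:7][Br:9]>>c12C(=C(CSc2ccc(c1)C)C[N+:1]1([CH2:7]C)CCCCC1)Cl.[Br-:9]`, N1 belongs to a piperidine ring and bears a third carbon substituent, a methylene joined to one carbon of an alkene. The other alkene carbon carries the chlorine. The ring that holds this alkene also holds a sulfur atom and is fused to a methyl-substituted benzene ring. In the bromoethane, C7 carries Br9, a methyl group and two hydrogens. Between the two sides N1-C7 forms and C7-Br9 breaks. In the product N1 bears four carbon substituents and a positive formal charge, and Br9 stands alone as bromide. None of the bonds to the chlorine or the sulfur changes. In kind, the step is a displacement of halide from an alkyl halide by a tertiary amine.

How high is the barrier at this one saddle point? Does its number stay the same when the kind of energy changes, and when the zero of the count changes? For the numbers below, gas-phase electronic energy is meant, measured from the separated molecules, unless noted. OrbMol v2 (a neural network potential) provided the energies and geometries. This step carries a barrier of 22.3 kcal/mol in electronic energy above the isolated molecules. One starting conformer stands behind the barrier.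

Consider the kind of energy next. The treatment of low modes after Grimme places the entropy of each vibration between that of a harmonic oscillator and that of a free rotor, closer to the rotor the softer the vibration, while zero-point energy and enthalpy stay harmonic. In free energy (298 K, 1 atm, low modes after Grimme), the barrier counted from the separate molecules is 14.3 kcal/mol above its value in electronic energy. The step then carries a barrier of 36.6 kcal/mol in free energy above the separate molecules.

Must the count begin with the two molecules apart? The two partners can also be taken as one pair at the minimum on the reactant side. The electronic barrier is 8.3 kcal/mol higher from the complex of the two partners than from the separate molecules. On that zero the step carries a barrier of 30.6 kcal/mol in electronic energy above the complex of the two partners. In free energy the same saddle point stands at a barrier of 31.8 kcal/mol in free energy above the two partners' complex. The potential mimics ωB97M-V with def2-TZVPD.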